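Which bonds have to be made and broken in `COC(=O)C[C:6]1=[CH:5][C@H:4](C)[S:8](=O)(=O)[CH2:7]1>>COC(=O)C[C:6](/[CH:5]=[CH:4]\C)=[CH2:7].O=[S:8]=O`?

The step drawn here, read from left to right, is a cheletropic loss of sulfur dioxide from a 3-sulfolene to a diene.

Two bonds break, C4-S8 and C7-S8, and no two atoms that were apart become bonded.

What does the reactant look like? Its ring has five atoms: S8, then C4, C5, C6 and C7 in turn, with C7 joined back to S8. S8 carries two oxygen atoms, and the ring double bond joins C5 and C6.

What sits at the reacting atoms? C4 is a stereocentre and bears a methyl group and one hydrogen. C5 bears one hydrogen. C6 bears the side chain, a methylene group attached to a methyl ester. C7 is a ring methylene with two hydrogens.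

What is new in the products? S8 and its two oxygen atoms now form sulfur dioxide, and the organic product is an open chain. C4-C5 rises to a double bond, with the methyl group on C4 cis to C6. C6-C7 rises to a double bond, which makes C7 a terminal methylene. C5-C6 drops to a single bond.

The two barriers told here count from the reactant at its lowest located minimum; in this class one molecule passes through the saddle point; all at B3LYP-D3(BJ)/def2-SVP, geometries and harmonic frequencies too, as an ideal gas at 298.15 K and 1 atm. The Gibbs free energy of activation is the electronic barrier plus the changes in zero-point energy and thermal enthalpy, plus the entropy term, which is minus the temperature times the change in entropy. For this step the calculation gives 21.5 kcal/mol in electronic energy and 20.1 kcal/mol in free energy: its correction is -1.4 kcal/mol. The class is counted over 488 steps: their median correction is -2.6 kcal/mol, and four in five of them fall between -3.3 kcal/mol and -1.8 kcal/mol; the step told here lies over that range. To estimate a further step of this class, take 2.6 kcal/mol off its electronic barrier and expect to be within 0.8 kcal/mol, as for at least four in five counted steps. Applied here the rule yields 18.9 kcal/mol, the calculation 20.1 kcal/mol; that leaves 1.2 kcal/mol, which is outside the margin. With the geometries unchanged, a better level, ωB97M-V/def2-TZVP, gives this step an electronic barrier of 37.8 kcal/mol.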